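`CC(C)C/[CH:2]=[CH:4]/[CH2:7][SiH:6](C)C>>CC(C)C[C@H:2]([CH:4]=[CH2:7])[SiH:6](C)C`

`COC(OC)/[CH:2]=[CH:4]/[CH2:7][SiH:6](C)C>>COC(OC)[C@H:2]([CH:4]=[CH2:7])[SiH:6](C)C`

Read from left to right, both reactions drawn here are of one class: each is a 1,3-silyl shift of an allylsilane.

The one change between the two structures is the group on C2: an isobutyl group in the isobutyl member, a dimethoxymethyl group in the dimethoxymethyl member. In the isobutyl member a methylene links C2 to a carbon bearing two methyl groups; in the dimethoxymethyl member C2 is joined to a carbon bearing one hydrogen and two methoxy groups. The rest of the two reactants is identical. Each is an open-chain alkene with the double bond between C2 and C4; C4 is joined to the methylene carbon C7, and C7 to the silicon atom Si6, which carries one hydrogen and two methyl groups. In both reactions Si6-C2 forms and Si6-C7 breaks, and the silyl group passes from one end of the three-carbon allyl unit to the other. C7-C4 rises to a double bond, and C4-C2 drops to a single bond. The varied group sits on C2, an atom that gains a bond. Each product is a terminal alkene: C7 is a methylene end, C4 a vinyl carbon, and C2 a stereocentre bearing the varied group, Si6, C4 and one hydrogen.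

The geometries come from B3LYP-D3(BJ)/def2-SVP for both levels; the kind of energy and the medium stay the same throughout: electronic energy, in the gas phase; the two barriers have the same kind of zero: the reactant at its lowest located minimum; no lower barrier is named where the two lie within 1.0 kcal/mol.

The barriers at B3LYP-D3(BJ)/def2-SVP are 51.3 kcal/mol for the isobutyl member and 49.3 kcal/mol for the dimethoxymethyl member: the dimethoxymethyl member has the lower barrier, by 2.0 kcal/mol.

The isobutyl member's barrier stands at 50.0 kcal/mol and the dimethoxymethyl member's at 48.2 kcal/mol at B3LYP-D3(BJ)/def2-TZVP; between the two lies a gap of 1.8 kcal/mol, the dimethoxymethyl member being the lower.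

Going from B3LYP-D3(BJ)/def2-SVP to B3LYP-D3(BJ)/def2-TZVP, the barrier of the isobutyl member moves by -1.3 kcal/mol, that of the dimethoxymethyl member by -1.1 kcal/mol; with its sign, as the dimethoxymethyl member's barrier less the isobutyl member's, the gap reads -2.0 kcal/mol and then -1.8 kcal/mol: a move of 0.2 kcal/mol.

With 245 pairs of 186 reactions of this class counted, barriers move by 1.3 kcal/mol in the median, gaps by 0.1 kcal/mol, each taken without its sign; in eight of ten pairs the gap moves by 0.4 kcal/mol at most; among the 158 pairs with a called gap at B3LYP-D3(BJ)/def2-SVP the order is the same at B3LYP-D3(BJ)/def2-TZVP for 149, the other way round for none and too close to call for 9; this pair is among those counted.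

For a further pair of this class, take the gap at B3LYP-D3(BJ)/def2-SVP as the estimate of the gap at B3LYP-D3(BJ)/def2-TZVP, usually to within 0.4 kcal/mol; a single barrier is another matter: its median move, 1.3 kcal/mol, is at least twice the gap's, 0.1 kcal/mol; these numbers are on the change of level alone, not on how true either level is.

With 0.2 kcal/mol, the move of this pair's gap lies within the allowance of 0.4 kcal/mol; the order of the two holds, with the dimethoxymethyl member the lower at B3LYP-D3(BJ)/def2-SVP as at B3LYP-D3(BJ)/def2-TZVP.

How often such an estimate holds was counted on some computed cases of the class; for further cases it may hold less often.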